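`CO[B:6](OC)[CH2:9][C:2]#[C:8]C.C[CH:3]=[O:7]`

The bonds to make are C8-C3 and B6-O7, the bond to break is C9-B6, and the reaction as drawn is `CO[B:6](OC)[CH2:9][C:2]#[C:8]C.C[CH:3]=[O:7]>>CO[B:6](OC)[O:7][C@H:3](C)[C:8](C)=[C:2]=[CH2:9]`. As drawn, from left to right, this step is a propargylboration of an aldehyde, in which the far end of the triple bond takes the carbonyl carbon over a ring of six.

On the left stands a boronic ester, `C[C:8]#[C:2][CH2:9][B:6](OC)OC`: B6 carries two methoxy groups and the methylene carbon C9, and C9 is joined to C2 of a triple bond whose other carbon, C8, bears a methyl group. Its partner is acetaldehyde, `C[CH:3]=[O:7]`, where the carbonyl carbon C3 bears a methyl group and a hydrogen and is double-bonded to O7. On the right stands a single molecule, `[CH2:9]=[C:2]=[C:8](C)[C@@H:3](C)[O:7][B:6](OC)OC`, an allene joined to a borate ester. C9 is a terminal methylene carbon there, and C2-C9 rises to a double bond. C8-C2 is a triple bond on the left and a double bond on the right. O7-C3 drops to a single bond. In the product C3 has four different groups, hydrogen, methyl, O7 and C8, and it is drawn as one configuration at that centre. B6 bears three oxygens: O7 and those of the two methoxy groups.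

A reaction energy is the difference between the separate, relaxed molecules of the two sides; only the level of the energy changes: the geometries are those of B3LYP-D3(BJ)/def2-SVP; all energies are electronic energies in the gas phase. At B3LYP-D3(BJ)/def2-SVP this step's reaction energy is -44.5 kcal/mol; at ωB97M-V/def2-TZVP it is -41.5 kcal/mol; that is a shift of +3.0 kcal/mol. Among the 34 steps counted for this class, the shift has its median at +3.8 kcal/mol; +2.9 kcal/mol to +4.7 kcal/mol holds eight of ten; this step, one of those counted, lies inside that span. As to a further step of the class, its reaction energy at B3LYP-D3(BJ)/def2-SVP plus 3.8 kcal/mol stands for the one at ωB97M-V/def2-TZVP; the margin is 0.9 kcal/mol, as far as that span reaches from the median; that margin is on the change of level alone. For this step the rule yields -44.5 kcal/mol plus 3.8 kcal/mol, that is -40.7 kcal/mol, where ωB97M-V/def2-TZVP gives -41.5 kcal/mol, 0.8 kcal/mol away, inside the margin.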